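The methoxymethyl member is drawn as `COC[C:9](=[CH2:3])[CH2:8][O:5][C:7](SC)=[S:4]>>COC[C:9]([CH2:3][S:4][C:7](SC)=[O:5])=[CH2:8]`, the trifluoromethyl member as `CS[C:7]([O:5][CH2:8][C:9](C(F)(F)F)=[CH2:3])=[S:4]>>CS[C:7](=[O:5])[S:4][CH2:3][C:9](C(F)(F)F)=[CH2:8]`. Taken from left to right as drawn, the one reaction is a [3,3] rearrangement of an O-allylic thiono compound to the S-allylic thiolo compound, drawn as one step and so is the other.

The single change between the two structures is the group on C9: a methoxymethyl group in the methoxymethyl member, a trifluoromethyl group in the trifluoromethyl member. On the left-hand side of each reaction stands the O-allylic thiono compound, in which O5 links C7 to the allyl unit C8, C9, C3 and S4 is the thiono sulfur on C7. On the right-hand side stands the S-allylic thiolo compound, in which S4 links C7 to that unit and O5 is the carbonyl oxygen on C7. Each right-hand side is an isomer of its left-hand side. In both members the right-hand side has the S4-C3 bond, which the left-hand side lacks, and the O5-C8 bond is gone. C7-O5 rises to a double bond and S4-C7 drops to a single bond. C8-C9 rises to a double bond and C9-C3 drops to a single bond. The changed group sits on C9 on both sides, directly on an atom whose bonds change, and next to C3 and C8, the carbons of the new bond and of the lost one.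

Gas phase and electronic energy are common to the four reaction energies; the four numbers rest on the structures optimised at B3LYP-D3(BJ)/def2-SVP; for both members the reaction energy is taken between the reactant and the product, each at its lowest located minimum, right-hand side less left-hand side; lower means more negative or less positive, and a lower member is named only where the two differ by more than 1.0 kcal/mol. At B3LYP-D3(BJ)/def2-SVP the methoxymethyl member shows a reaction energy of -12.9 kcal/mol, the trifluoromethyl member one of -14.5 kcal/mol, so that the trifluoromethyl member lies 1.6 kcal/mol lower. The methoxymethyl member has a reaction energy of -16.1 kcal/mol at B3LYP-D3(BJ)/def2-TZVP, the trifluoromethyl member one of -16.9 kcal/mol; with a difference of 0.8 kcal/mol no lower member is named. On paper, the trifluoromethyl member's reaction forwards and the methoxymethyl member's backwards add up to an exchange, whose energy is the trifluoromethyl member's reaction energy less the methoxymethyl member's. Between B3LYP-D3(BJ)/def2-SVP and B3LYP-D3(BJ)/def2-TZVP the shifts in reaction energy are -3.2 kcal/mol for the methoxymethyl member, -2.4 kcal/mol for the trifluoromethyl member; the difference reads -1.6 kcal/mol at B3LYP-D3(BJ)/def2-SVP and -0.8 kcal/mol at B3LYP-D3(BJ)/def2-TZVP and so changes by 0.8 kcal/mol. From 121 reactions of this class 143 pairs were formed and counted: the median sizes are 2.5 kcal/mol for the shift of a reaction energy and 0.4 kcal/mol for the change of a difference; in eight pairs out of ten the change stays at 0.7 kcal/mol or less; of 64 pairs with a lower member at B3LYP-D3(BJ)/def2-SVP, that member is still the lower at B3LYP-D3(BJ)/def2-TZVP in 52, the other one in none, and the call is too close in 12; this pair was itself counted. Given a further pair from this class, take the difference as it stands at B3LYP-D3(BJ)/def2-SVP and use that value at B3LYP-D3(BJ)/def2-TZVP: eight pairs out of ten stay within 0.7 kcal/mol; the ranking is kept in 52 of 64 ranked pairs; single reaction energies are shifted at least twice as much, 2.5 kcal/mol against 0.4 kcal/mol in the median; whether either level is right in itself, these counts do not say. In this pair the difference changes by 0.8 kcal/mol, outside the rule's 0.7 kcal/mol; at B3LYP-D3(BJ)/def2-SVP the lower reaction energy belongs to the trifluoromethyl member; at B3LYP-D3(BJ)/def2-TZVP the call is too close.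

How often such an estimate holds was counted on some computed cases of the class; for further cases it may hold less often.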